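A: The forecaster's first thought went to the lactone bridge. This is the drawing it saw: `COC(=O)[C:9]1=[CH:1][C@@H:8]2[C@@H]([N+](=O)[O-])[C@H](C)[C@H:2]1[O:4][C:3]2=O>>COC(=O)[C:9]1=[CH:2][C@@H](C)[C@H]([N+](=O)[O-])[CH:8]=[CH:1]1.O=[C:3]=[O:4]`.

B: What is the step, as drawn?

A: As drawn, from left to right, this step is a retro-Diels-Alder loss of carbon dioxide from the bicyclic adduct of a 2-pyrone and an alkene.

B: Read me the structure before we talk about energy.

A: C9 carries the ester group and is doubly bonded to C1. C1 is joined to C8, and C9 is joined to C2. A six-membered carbocycle runs from C2 through C9, C1 and C8, then through the carbon with the nitro group and the carbon with the methyl group, back to C2. C3 and O4 make up the bridge from C8 to C2, and C3 also bears the carbonyl oxygen.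

B: Which bonds have to change?

A: Two bonds break, C8-C3 and C2-O4, and the bridge leaves as carbon dioxide. C1-C9 drops to a single bond. C8-C1 rises to a double bond, and so does C9-C2. O4-C3 gains double-bond character.

B: How did the forecaster picture the top of the path?

A: The forecaster reasoned that carbon dioxide would be a very stable leaving molecule, and that the step would therefore run strongly downhill. One would expect both bonds to be stretched at the saddle point and neither to be broken. The forecaster expected a transition state roughly midway between reactant and products.

B: And the two lengths?

A: The forecaster reasoned that the nitro group next to C8 would make C8-C3 the harder bond to stretch. The forecaster judged O4 a good leaving atom and C2 an allylic, polarizable partner for it. It expected C8-C3 to stand somewhat longer than C2-O4 at the saddle point.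

B: What about the height of the barrier?

A: The forecaster argued that the cleavage of two bonds at once would be the main cost of the climb. The conjugating ester should bring that cost down somewhat.

B: Now the calculation. Where do the two breaking bonds start?

A: The optimised reactant has C8-C3 measuring 1.54 Å at the reactant end of the path and C2-O4 measuring 1.45 Å.

B: Take the carbon-carbon bond at the saddle point.

A: The optimised saddle point has C8-C3 measuring 1.86 Å at the transition state. The forecast of 2.25 Å for C8-C3 came out 0.39 Å too long.

B: And the carbon-oxygen bond?

A: In that same structure we find C2-O4 measuring 2.10 Å. The forecast of 2.05 Å for C2-O4 came out 0.05 Å too short, which counts as a hit.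

B: Next, the bonding.

A: The charges are IAO charges and the bond orders are of Wiberg's kind, in the IAO basis, at B3LYP-D3(BJ)/def2-SVP.

B: On that scale, what does the saddle point carry?

A: The two breaking bonds show a C8-C3 bond order of 0.53 at the transition state and a C2-O4 bond order of 0.31.

B: Put those on the way from reactant to product.

A: C8-C3 stands at 43% of its change in bond order, and C2-O4 stands at 66% of its change in bond order. At the transition state, C2-O4 is further along than C8-C3. The two breaking bonds have made 55% of their change in bond order on average at the transition state. The blind forecast that the transition state would be central holds: the saddle point is central.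

B: Is there anything in between on the path?

A: Along the path the bonds change in one stage.

B: What do the ring bonds look like at that point?

A: The ring carries a C1-C9 bond order of 1.39 at the transition state, a C8-C1 bond order of 1.31 and a C9-C2 bond order of 1.36. Inside the departing bridge stands an O4-C3 bond order of 1.52.

B: That leaves the energy.

A: For this, the level is PBE0-D3(BJ)/def2-TZVP//B3LYP-D3(BJ)/def2-SVP in the gas phase and the energies are given in free energy (harmonic, 1 atm), unless something else is named; a barrier is counted from the reactant at its lowest located minimum.

B: What separates the two sides of the step?

A: Between reactant and products stands a reaction energy in free energy (harmonic, 1 atm) between the separate, relaxed molecules of the two sides at PBE0-D3(BJ)/def2-TZVP//B3LYP-D3(BJ)/def2-SVP in the gas phase that comes to -17.0 kcal/mol.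

B: And the climb to the saddle point?

A: The calculation has a barrier in free energy (harmonic, 1 atm) above the reactant at its lowest located minimum at PBE0-D3(BJ)/def2-TZVP//B3LYP-D3(BJ)/def2-SVP in the gas phase that comes to 33.3 kcal/mol. The blind forecast of 27.0 kcal/mol for the barrier in free energy (harmonic, 1 atm) above the reactant at its lowest located minimum at PBE0-D3(BJ)/def2-TZVP//B3LYP-D3(BJ)/def2-SVP in the gas phase came out 6.3 kcal/mol too low.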